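Let me start with what hangs on the reacting atoms. In `C/[N:3]=[C:7](/[O:8][c:6]1ccccc1)c1ccccc1`, N3 carries a methyl group and is double-bonded to C7. C7 carries a phenyl ring and O8. O8 links on to C6, a carbon of a second phenyl ring. Now the other side, `C[N:3]([C:7](=[O:8])c1ccccc1)[c:6]1ccccc1`. N3 still has its methyl group and C7, and C6 is now bonded to N3 as well. C7 keeps its phenyl ring and holds O8 as a carbonyl oxygen. So the ring of C6 has moved from oxygen to nitrogen.

I write down the bonds. C6-N3 forms. C6-O8 breaks. O8-C7 rises to a double bond. C7-N3 drops to a single bond.

The saddle point and the minima on both sides were optimised at B3LYP-D3(BJ)/def2-SVP. That is the geometry's own level. Every other level I look at is a single point on those same geometries. I have three questions. How high is the barrier for this ring shift? Where does the product lie against the reactant? How far do those numbers differ from level to level?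

Unless something else is named, an energy here is an electronic energy at B3LYP-D3(BJ)/def2-SVP in the gas phase, and a barrier is counted from the reactant at its lowest located minimum. For the ring shift the calculation finds a barrier in electronic energy above the reactant at its lowest located minimum at B3LYP-D3(BJ)/def2-SVP in the gas phase that comes to 39.3 kcal/mol. The step comes with a reaction energy of -22.1 kcal/mol in electronic energy between the separate, relaxed molecules of the two sides at B3LYP-D3(BJ)/def2-SVP in the gas phase.

Now I go through the others one at a time, starting with the level that shares its basis set with the geometry's own level. What is the barrier there? The saddle point carries a barrier in electronic energy above the reactant at its lowest located minimum at PBE0-D3(BJ)/def2-SVP//B3LYP-D3(BJ)/def2-SVP in the gas phase that comes to 37.7 kcal/mol. The step comes with a reaction energy of -23.3 kcal/mol in electronic energy between the separate, relaxed molecules of the two sides at PBE0-D3(BJ)/def2-SVP//B3LYP-D3(BJ)/def2-SVP in the gas phase. Going from B3LYP-D3(BJ)/def2-SVP to PBE0-D3(BJ)/def2-SVP//B3LYP-D3(BJ)/def2-SVP, in electronic energy in the gas phase, lowers the barrier, counted from the reactant at its lowest located minimum, by 1.6 kcal/mol.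

Next I take a level with another basis set. Same questions again. The saddle point carries a barrier in electronic energy above the reactant at its lowest located minimum at M06-2X/6-31G(d)//B3LYP-D3(BJ)/def2-SVP in the gas phase that comes to 43.3 kcal/mol. The two sides are separated by a reaction energy of -19.1 kcal/mol in electronic energy between the separate, relaxed molecules of the two sides at M06-2X/6-31G(d)//B3LYP-D3(BJ)/def2-SVP in the gas phase. Going from B3LYP-D3(BJ)/def2-SVP to M06-2X/6-31G(d)//B3LYP-D3(BJ)/def2-SVP, in electronic energy in the gas phase, raises the barrier, counted from the reactant at its lowest located minimum, by 3.9 kcal/mol.

One level remains, with a third basis set. What does it give for the same structures? The saddle point carries a barrier in electronic energy above the reactant at its lowest located minimum at ωB97M-V/def2-TZVP//B3LYP-D3(BJ)/def2-SVP in the gas phase that comes to 40.2 kcal/mol. The two sides are separated by a reaction energy of -20.1 kcal/mol in electronic energy between the separate, relaxed molecules of the two sides at ωB97M-V/def2-TZVP//B3LYP-D3(BJ)/def2-SVP in the gas phase. Going from B3LYP-D3(BJ)/def2-SVP to ωB97M-V/def2-TZVP//B3LYP-D3(BJ)/def2-SVP, in electronic energy in the gas phase, moves the barrier, counted from the reactant at its lowest located minimum, by 0.9 kcal/mol, which counts as about the same.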